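The groups at the reacting atoms can be read off the reaction as drawn, `O=c1o[cH:7][cH:6][cH:9][cH:5]1.N#Cc1ccc([CH:3]=[CH2:1])cc1>>N#Cc1ccc([C@@H:3]2[C@H:5]3C(=O)O[C@H:7]([CH:6]=[CH:9]3)[CH2:1]2)cc1`: the ring oxygen stands on C7, the lactone carbonyl carbon stands on C5, a para-cyanophenyl group stands on C3, and C1 is a methylene end. The step drawn here, read from left to right, is a Diels-Alder reaction of a 2-pyrone with an alkene.

The pyrone, `O=c1o[cH:7][cH:6][cH:9][cH:5]1`, is a six-membered ring of five carbon atoms and one oxygen atom. Four of its carbons, C7, C6, C9 and C5, form an unbroken chain, and each bears one hydrogen. The carbonyl carbon and the ring oxygen, bonded to each other, link the two ends of that chain. The alkene, `N#Cc1ccc([CH:3]=[CH2:1])cc1`, is a vinyl group on a benzene ring: C3 bears one hydrogen and the ring, while C1 bears two hydrogens. The cyano group stands para to the vinyl group, and it is attached to neither reacting carbon.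

Two bonds form, C5-C3 and C7-C1, so the substituted alkene carbon joins the ring carbon next to the carbonyl group, and the methylene end joins the ring carbon that bears oxygen. C3-C1 drops to a single bond. In the pyrone chain, C5-C9 and C6-C7 each drop to a single bond, and C9-C6 rises to a double bond. No bond breaks as drawn.

The product, `N#Cc1ccc([C@H:3]2[CH2:1][C@H:7]3[CH:6]=[CH:9][C@@H:5]2C(=O)O3)cc1`, holds a new six-membered carbon ring, closed through C5, C3, C1, C7, C6 and C9, with the lactone unit bridging C5 and C7. C3, C5 and C7 are now stereocentres, each bearing one hydrogen, and C1 is a ring methylene.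

Both barriers are electronic energies in the gas phase, counted from the separated molecules, on geometries from B3LYP-D3(BJ)/def2-SVP. From B3LYP/def2-SVP to B3LYP-D3(BJ)/def2-SVP this step's barrier goes from 24.6 kcal/mol to 13.6 kcal/mol: by -11.0 kcal/mol. Eight of ten of the 31 steps of its class computed alike show a move between -13.8 kcal/mol and -11.2 kcal/mol, with a median of -12.5 kcal/mol: this step lies over the upper end of that span. For a next step of this class computed alike: add the class's median to the barrier at B3LYP/def2-SVP and allow for 1.3 kcal/mol: so near the sum came to the barrier at B3LYP-D3(BJ)/def2-SVP in eight of ten or more of these steps. For this step the sum is 12.1 kcal/mol and the barrier at B3LYP-D3(BJ)/def2-SVP 13.6 kcal/mol: 1.5 kcal/mol apart, outside the allowance.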